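`o1[cH:8][cH:7][cH:9][cH:1]1.O=[N+]([O-])/[CH:6]=[CH:3]/C(F)(F)F`

What do the barrier and the transition state of the furan cycloaddition do when the group on C3 of the nitroalkene is trifluoromethyl in place of cyclopropyl? Furan, `c1ccoc1`, meets `O=[N+]([O-])/C=C/C(F)(F)F` in the trifluoromethyl member and `O=[N+]([O-])/C=C/C1CC1` in the cyclopropyl member. The labelled reaction of the trifluoromethyl member is `o1[cH:8][cH:7][cH:9][cH:1]1.O=[N+]([O-])/[CH:6]=[CH:3]/C(F)(F)F>>O=[N+]([O-])[C@@H:6]1[C@@H:8]2O[C@@H:1]([CH:9]=[CH:7]2)[C@H:3]1C(F)(F)F`, and the cyclopropyl member carries the same labels. C8 and C1 are the two furan carbons joined to oxygen, C6 carries the nitro group, and C3 carries the group that varies. Two bonds form, C8-C6 and C1-C3. C6-C3, C8-C7 and C9-C1 each drop to a single bond, and C7-C9 rises to a double bond. The reacting atoms form a ring of six atoms at the transition state, exo in both members. The change therefore sits directly on an atom that gains a bond, and C6, at the other end of the alkene, stands next to it.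

Three questions are open. How high is the barrier in each member? How far has each new bond come at the transition state? Where does each step end?

What follows is electronic energy at ωB97M-V/def2-TZVP on geometries from B3LYP-D3(BJ)/def2-SVP in the gas phase wherever nothing else is named, with each barrier counted from the separated molecules. For the barrier, going from the cyclopropyl member to the trifluoromethyl member lowers the barrier in electronic energy above the separated molecules at ωB97M-V/def2-TZVP//B3LYP-D3(BJ)/def2-SVP in the gas phase by 8.4 kcal/mol, from 20.4 kcal/mol to 12.0 kcal/mol.

The bond orders are of Wiberg's kind, in the IAO basis, at B3LYP-D3(BJ)/def2-SVP. C1-C3 closes on the carbon that bears the varied group, and C8-C6 closes one atom away from it. Which of the two has come further in each member? At the transition state of the trifluoromethyl member, C1-C3 is further along than C8-C6. C1-C3 is further along than C8-C6 at the transition state of the cyclopropyl member. Placing the two saddle points side by side, the two members are about the same in the mean share of their change in bond order that the two forming bonds have made, the share of its change in bond order that C8-C6 has made, the share of its change in bond order that C1-C3 has made and the synchronicity, all at the transition state. As for the position on the path, the transition state is central in both members.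

Now the end of the step. In each product an oxygen bridge spans C8 and C1, and a double bond joins C7 and C9. The reaction energy in electronic energy between the separate, relaxed molecules of the two sides at ωB97M-V/def2-TZVP//B3LYP-D3(BJ)/def2-SVP in the gas phase for the trifluoromethyl member, -20.0 kcal/mol, is lower than that for the cyclopropyl member, -12.8 kcal/mol.

Does the barrier depend on the method used? The barrier in electronic energy above the separated molecules at B3LYP-D3(BJ)/def2-SVP in the gas phase for the cyclopropyl member, 17.9 kcal/mol, is higher than that for the trifluoromethyl member, 8.1 kcal/mol.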